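The forecaster reasoned that a dipole and an alkene should meet here in a cycloaddition. Partner A is `C/[N:8]=[N+:6](/C)[O-:9]`, which bears N6, N8 and O9, and partner B is `[CH2:3]=[CH:5]C(=O)OC`, which bears C3 and C5. As drawn, N6 carries a positive formal charge and O9 a negative one, and both nitrogens bear a methyl group. N8 and O9 are the two ends of the chain. C3 is the unsubstituted end of the alkene, and C5 carries the ester group. The new bonds N8-C3 and O9-C5 close a five-membered ring of N8, N6, O9, C5 and C3. In the same step N8-N6 and C3-C5 each drop to a single bond.

The forecaster reasoned that the methyl groups should stabilise the nitrogen-nitrogen-oxygen unit. It judged the dipole to be weak, neither strongly nucleophilic at N8 nor strongly electrophilic at O9. It expected a fairly large orbital gap to the alkene, and it inferred its barrier from that weakness. The forecaster argued that the ester group should draw density from C3 and make it the electrophilic end of the alkene. N8 should then reach toward C3, so the nitrogen-carbon bond should be the shorter forming bond. The oxygen-carbon bond to the substituted C5 should be the longer one. The forecaster reasoned that a poor dipole and a modestly stabilised product ring should give a central transition state.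

The path runs in one stage, over a saddle point with a single imaginary frequency of 517i cm-1. There the reacting atoms form a ring of five atoms, in the endo arrangement, with the ester carbonyl group s-cis to the C3-C5 double bond. The optimised structure has an N8-C3 distance of 1.88 Å at the transition state; the forecast of 2.05 Å for N8-C3 is 0.17 Å longer than the calculated value. Across the forming ring stands an O9-C5 distance of 2.13 Å. The forecast of 2.30 Å for O9-C5 is 0.17 Å longer than the calculated value. The closed ring has an N8-C3 distance of 1.46 Å at the product end of the path and an O9-C5 distance of 1.42 Å.

The charges are IAO charges and the bond orders are of Wiberg's kind, in the IAO basis, at B3LYP-D3(BJ)/def2-SVP. In these terms, the bond order of N8-C3 at the transition state, 0.55, is larger than that of O9-C5, 0.35. The bonds already present in the partners carry a bond order of 1.24 for N8-N6 at the transition state, a bond order of 1.37 for C3-C5 and a bond order of 1.28 for N6-O9. As for the two forming bonds, N8-C3 has made 56% of its change in bond order, and O9-C5 has made 36% of its change in bond order. The calculation assigns a synchronicity of 0.79 at the transition state, and on average the two forming bonds stand at 46% of their change in bond order at the transition state. As for the place of the saddle point on the path, the blind forecast that the transition state would be central holds: the transition state is central.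

Energies are given in electronic energy at ωB97M-V/def2-TZVP//B3LYP-D3(BJ)/def2-SVP in the gas phase, unless something else is named, and a barrier is counted from the complex of the two partners. Bringing each molecule to its shape at the saddle point has a price: the electronic distortion energy of partner A at B3LYP-D3(BJ)/def2-SVP in the gas phase, 27.7 kcal/mol, is larger than that of partner B, 12.4 kcal/mol. At that shape the two meet with an electronic interaction energy of -21.7 kcal/mol between the two distorted partners at the transition state at B3LYP-D3(BJ)/def2-SVP in the gas phase. Ring closure ends with a reaction energy in electronic energy between the minima at the two ends of the path at ωB97M-V/def2-TZVP//B3LYP-D3(BJ)/def2-SVP in the gas phase that comes to -8.2 kcal/mol. For the height of the saddle point, with the saddle point and the minima on both sides kept as optimised at B3LYP-D3(BJ)/def2-SVP, the barrier in electronic energy above the complex of the two partners in the gas phase comes to 28.0 kcal/mol at B3LYP-D3(BJ)/def2-SVP, 27.9 kcal/mol at M06-2X/6-31G(d), 31.4 kcal/mol at M06-2X/def2-TZVP, 30.1 kcal/mol at ωB97X-D/def2-SVP and 31.5 kcal/mol at ωB97M-V/def2-TZVP. The blind forecast of 27.0 kcal/mol for the barrier in electronic energy above the complex of the two partners at ωB97M-V/def2-TZVP//B3LYP-D3(BJ)/def2-SVP in the gas phase lies 4.5 kcal/mol under the calculated value.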